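`[CH2:8]=[N+:9]=[N-:4].C[C:1]([N+](=O)[O-])=[CH2:5]>>C[C@@:1]1([N+](=O)[O-])[CH2:8][N:9]=[N:4][CH2:5]1`

`[CH2:8]=[N+:9]=[N-:4].CO[C:1](C)=[CH2:5]>>CO[C@:1]1(C)[CH2:8][N:9]=[N:4][CH2:5]1`

Each of the two reactions drawn here, read from left to right, is a 1,3-dipolar cycloaddition of a diazo compound to an alkene.

Single change between the two: the group on C1 of the alkene, a nitro group in the nitro member and a methoxy group in the methoxy member. That group is bonded directly to a reacting atom: C1 is one end of a new bond. Besides it, C1 carries a methyl group and a double bond to the methylene carbon C5. The partner in both members is diazomethane, a chain of C8, N9 and N4 with N9 in the middle, formal plus charge on N9, formal minus on N4. Same bond changes in both: C8-C1 forms and N4-C5 forms, in the same step. C1-C5 drops to a single bond; C8-N9 drops to a single bond. No bond breaks outright. Products: five-membered rings running C1, C8, N9, N4, C5, with a nitrogen-nitrogen double bond between N9 and N4, and C1 now a ring carbon holding the methyl group and the nitro or methoxy group.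

A barrier means, for both members, the height above the separated molecules; one set of geometries, from the gas phase, serves both media; which barrier is the lower is said only for gaps over 1.0 kcal/mol; the kind of energy and the level stay the same throughout: electronic energy, at B3LYP-D3(BJ)/def2-SVP.

For the nitro member the barrier in the gas phase is 9.6 kcal/mol, for the methoxy member it is 20.5 kcal/mol: the two lie 10.9 kcal/mol apart, and the nitro member has the lower barrier.

The nitro member's barrier stands at 9.7 kcal/mol and the methoxy member's at 21.3 kcal/mol in a conductor-like polarizable continuum model of acetonitrile; between the two lies a gap of 11.6 kcal/mol, the nitro member being the lower.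

The change from the gas phase to the conductor-like model of acetonitrile moves the nitro member's barrier by +0.1 kcal/mol and the methoxy member's by +0.8 kcal/mol; taken as the methoxy member's barrier less the nitro member's, the gap is +10.9 kcal/mol in the gas phase and +11.6 kcal/mol in the conductor-like model of acetonitrile, a move of 0.7 kcal/mol.

Across 120 counted pairs of 137 reactions in this class, the same change of medium moves a barrier by 0.8 kcal/mol in the median and a pair's gap by 0.5 kcal/mol, sizes without sign; eight of ten gaps move by 1.1 kcal/mol or less; of the 100 pairs whose gap is called in the gas phase, the order is kept in the conductor-like model of acetonitrile by 95, turned round by none and too close to call for 5; this pair is among those counted.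

Turning to a further pair of the class, the gap in the conductor-like model of acetonitrile is estimated as the gap in the gas phase, plus or minus 1.1 kcal/mol in eight cases of ten; a barrier by itself moves by 0.8 kcal/mol in the median, more than a gap (0.5 kcal/mol) but less than twice as far; none of these numbers says how accurate the continuum model is.

The gap of this pair moves by 0.7 kcal/mol, which lies within the 1.1 kcal/mol of eight in ten; the pair's order holds: the nitro member has the lower barrier in the gas phase and in the conductor-like model of acetonitrile.

How often such an estimate holds was counted on some computed cases of the class; for further cases it may hold less often.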